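The bonds to be made and broken are named by the atom labels of this reaction: `CC(=O)[CH:7]=[N+:1]=[N-:4].CC(=O)[C:8](C)=[CH2:6]>>CC(=O)[C@@H:7]1[N:1]=[N:4][CH2:6][C@:8]1(C)C(C)=O`.

The step drawn here, read from left to right, is a 1,3-dipolar cycloaddition of a diazo compound to an alkene.

Which molecules meet? The diazo compound is `CC(=O)[CH:7]=[N+:1]=[N-:4]`. Its carbon C7 carries one hydrogen and an acetyl group. C7 is drawn with a double bond to N1, and N1 with a double bond to the terminal nitrogen N4. N1 bears the formal positive charge and N4 the formal negative charge. The alkene is `[CH2:6]=[C:8](C)C(C)=O`. Its carbon C8 carries a methyl group and an acetyl group, and its partner in the double bond, C6, is a methylene end with two hydrogens.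

Which bonds are made? Two bonds form, each between one molecule and the other. The new bond C7-C8 joins the diazo carbon to the substituted alkene carbon. The new bond N4-C6 joins the terminal nitrogen to the methylene end.

Which bonds are broken? Between the labelled atoms, none is lost outright: every pair bonded in the reactants is still bonded in the product. C7-N1 drops to a single bond. C8-C6 drops to a single bond. N1-N4 is drawn as a double bond on both sides of the arrow.

What shape do the reacting atoms take at the saddle point? They form a ring of five atoms: C7, N1, N4, C6 and C8.

What is new in the product? The product `CC(=O)[C@@H:7]1[N:1]=[N:4][CH2:6][C@:8]1(C)C(C)=O` is a neutral five-membered ring with a nitrogen-nitrogen double bond in it. C7 bears its hydrogen and acetyl group as a ring carbon, and C8 is a quaternary ring carbon with the methyl and acetyl groups, next to C7.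

Counted from the separated molecules; in this class two molecules meet at the saddle point; all at B3LYP-D3(BJ)/def2-SVP, geometries and harmonic frequencies too, as ideal gases at 298.15 K and 1 atm each.

The Gibbs free energy of activation is the electronic barrier plus the changes in zero-point energy and thermal enthalpy, plus the entropy term, which is minus the temperature times the change in entropy.

In electronic energy 12.2 kcal/mol, in free energy 27.6 kcal/mol: this reaction's correction comes to +15.4 kcal/mol.

By itself the entropy term is +14.6 kcal/mol: two molecules that moved freely are one unit at the saddle point, and that motion is now vibration.

641 reactions of the class are counted: their median correction is +14.4 kcal/mol, and four of five run from +13.4 kcal/mol to +15.5 kcal/mol; here it lies inside that range.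

Adding 14.4 kcal/mol to the electronic barrier of each of these reactions gave the one in free energy to within 1.1 kcal/mol in at least four cases in five: the margin to keep.

For this reaction the sum is 26.6 kcal/mol, the computed barrier 27.6 kcal/mol: a gap of 1.0 kcal/mol, inside the margin.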